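`C[C:1](=[O:8])[O:3][C@@H:4]1CCC[CH2:7]1`

An acetate group sits on C4, a carbon of a five-membered ring, and the ring neighbour C7 carries H7: `C[C:1](=[O:8])[O:3][C@@H:4]1CCC[CH2:7]1>>C[C:1]([OH:8])=[O:3].C1C[CH:4]=[CH:7]C1`. The step drawn here, read from left to right, is an ester pyrolysis (syn elimination of an acid from a carboxylic or carbonic ester).

The left side is one molecule, cyclopentyl acetate, `C[C:1](=[O:8])[O:3][CH:4]1CCC[CH2:7]1`. The right side is two molecules: acetic acid, `C[C:1](=[O:3])[OH:8]`, and cyclopentene, `[CH:7]1=[CH:4]CCC1`. In the ester, O3 links C4 to the carbonyl carbon C1, O8 is the carbonyl oxygen, and C1 also carries a methyl group. C4 bears one hydrogen and is not a stereocentre; its stereo mark arises only from the atom labels. C7 is a methylene carbon of the ring, and three further methylene carbons complete the ring between C7 and C4. On the product side, H7-O8 is a new bond, while H7-C7 and C4-O3 are gone. C7-C4 rises to a double bond in the ring. O3-C1 rises to a double bond, and C1-O8 drops to a single bond. In the acid, O8 carries the former H7 and O3 is the carbonyl oxygen.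

Only the level of the energy changes: the geometries are those of B3LYP-D3(BJ)/def2-SVP; all energies are electronic energies in the gas phase; by reaction energy is meant the difference between the separate, relaxed molecules of the two sides. This step's reaction energy is 15.3 kcal/mol at B3LYP/def2-SVP and 19.8 kcal/mol at B3LYP-D3(BJ)/def2-SVP; the shift is +4.5 kcal/mol. Among the 220 steps counted for this class, shifts run from +3.9 kcal/mol to +6.5 kcal/mol in eight cases of ten, with a median of +4.8 kcal/mol; among those counted, this step lies inside that span. For a further step of this class, the reaction energy at B3LYP-D3(BJ)/def2-SVP is estimated as the one at B3LYP/def2-SVP plus 4.8 kcal/mol, allowing 1.7 kcal/mol (how far the span above reaches from its median); the margin tells how well the one level can stand in for the other in this class, not how accurate either is. On this step: 15.3 kcal/mol plus 4.8 kcal/mol gives 20.1 kcal/mol, where B3LYP-D3(BJ)/def2-SVP gives 19.8 kcal/mol, a gap of 0.3 kcal/mol, inside the margin.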